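`O=[C:5]=[C:9](F)F.FC(F)(F)OC[C:8]#[CH:2]`

Two bonds have to be made, C9-C8 and C5-C2, and we put the whole step on the board: `O=[C:5]=[C:9](F)F.FC(F)(F)OC[C:8]#[CH:2]>>O=[C:5]1[C:9](F)(F)[C:8](COC(F)(F)F)=[CH:2]1`. C9-C5 drops to a single bond. C2-C8 goes from triple to double, and the hydrogen stays on C2. The two fluorines stay on C9, the oxygen stays on C5, and the side chain with its trifluoromethyl group stays on C8. The product, `O=C1C=C(COC(F)(F)F)C1(F)F`, carries a four-membered ring.

The step drawn here, read from left to right, is a [2+2] cycloaddition of a ketene with an alkyne to a cyclobutenone.

How high is the climb between these two ends? And which number do we call the barrier, when the kind of energy and the zero of the count are both ours to choose? We need one convention to start from. The setting, unless another is named: electronic energy, ωB97M-V/def2-TZVP//B3LYP-D3(BJ)/def2-SVP, the gas phase, with a barrier measured from the separated molecules.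

Here the calculation arrives at a 10.1 kcal/mol barrier at ωB97M-V/def2-TZVP//B3LYP-D3(BJ)/def2-SVP in the gas phase, in electronic energy, above the separated molecules. Now we walk through the kinds of energy, one at a time. Zero-point energy brings us to a 10.4 kcal/mol barrier at ωB97M-V/def2-TZVP//B3LYP-D3(BJ)/def2-SVP in the gas phase, in electronic energy with zero-point energy, above the separated molecules. Enthalpy comes next, with a 10.0 kcal/mol barrier at ωB97M-V/def2-TZVP//B3LYP-D3(BJ)/def2-SVP in the gas phase, in enthalpy, above the separated molecules. Free energy is the following entry on our board, and there the step faces a 21.9 kcal/mol barrier at ωB97M-V/def2-TZVP//B3LYP-D3(BJ)/def2-SVP in the gas phase, in free energy (harmonic, 1 atm), above the separated molecules.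

The low vibrations can also be treated another way. In the scheme after Grimme, each vibration's entropy lies between that of a harmonic oscillator and that of a free rotor, the softer the vibration the closer to the rotor, while zero-point energy and enthalpy stay harmonic. Treated in this way, the step has a 23.2 kcal/mol barrier at ωB97M-V/def2-TZVP//B3LYP-D3(BJ)/def2-SVP in the gas phase, in free energy (low modes after Grimme, 1 atm), above the separated molecules.

The standard state is the remaining choice on this side of the board. The harmonic treatment comes to a 20.0 kcal/mol barrier at ωB97M-V/def2-TZVP//B3LYP-D3(BJ)/def2-SVP in the gas phase, in free energy (harmonic, 1 M), above the separated molecules. The treatment of the low modes comes to a 21.3 kcal/mol barrier at ωB97M-V/def2-TZVP//B3LYP-D3(BJ)/def2-SVP in the gas phase, in free energy (low modes after Grimme, 1 M), above the separated molecules.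

From where do we count, though? The two molecules can meet in a complex, and that complex offers us a second zero. Counted from there, we write down a 14.2 kcal/mol barrier at ωB97M-V/def2-TZVP//B3LYP-D3(BJ)/def2-SVP in the gas phase, in electronic energy, above the complex of the two partners. For free energy, that zero carries a 16.0 kcal/mol barrier at ωB97M-V/def2-TZVP//B3LYP-D3(BJ)/def2-SVP in the gas phase, in free energy (harmonic, 1 atm), above the complex of the two partners.

How far apart do the two zeros lie? Counted from the complex of the two partners the barrier in electronic energy at B3LYP-D3(BJ)/def2-SVP in the gas phase is 6.1 kcal/mol higher than counted from the separated molecules. The depth of the complex is no sharp number here: in a double-zeta basis close partners borrow each other's basis functions, and that lowers both the complex and the transition state by a few kcal/mol against the separated molecules.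

Where does the step lead? The path shows a -67.5 kcal/mol reaction energy at B3LYP-D3(BJ)/def2-SVP in the gas phase, in electronic energy, between the minima at the two ends of the path. The step has a -68.6 kcal/mol reaction energy at ωB97M-V/def2-TZVP//B3LYP-D3(BJ)/def2-SVP in the gas phase, in electronic energy, between the minima at the two ends of the path.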